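What sits on the reacting atoms? The step as drawn is `[CH:6]#[N+:4][CH2-:2].CC[C:5]1=[CH:8]CCCC1>>CC[C@@:5]12CCCC[C@@H:8]1[CH2:2][N:4]=[CH:6]2`. In `[CH:6]#[N+:4][CH2-:2]`, C6 carries one hydrogen and is bonded to N4, and C2 is a methylene end, also on N4. In `CC[C:5]1=[CH:8]CCCC1`, C5 carries an ethyl group and C8 a single hydrogen, and both atoms belong to a six-membered ring. The step drawn here, read from left to right, is a 1,3-dipolar cycloaddition of a nitrile ylide to an alkene.

Which bonds have to change? Two bonds form, C6-C5 and C2-C8. C5-C8 drops to a single bond, and N4-C6 drops from a triple to a double bond. In the product `CC[C@:5]12[CH:6]=[N:4][CH2:2][C@H:8]1CCCC2`, the atoms N4, C2, C8, C5 and C6 make up a five-membered ring, fused along C5-C8 to the six-membered ring of the alkene. C5 now has four carbon neighbours: the ethyl group, C6, C8 and a ring methylene.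

Before any energy can be trusted, one thing has to be known: where do the structures come from? The saddle point and the minima on both sides were optimised at B3LYP-D3(BJ)/def2-SVP in the gas phase, and every other level named below is a single point on those geometries. Three questions are open. How high is the barrier? What is the reaction energy? And how far do these numbers differ from level to level?

What follows is electronic energy at B3LYP-D3(BJ)/def2-SVP in the gas phase, with each barrier counted from the separated molecules, wherever nothing else is named. For the climb to the saddle point, the calculation gives a barrier that comes to 11.0 kcal/mol in electronic energy above the separated molecules at B3LYP-D3(BJ)/def2-SVP in the gas phase. Between the two sides of the step it places a -65.7 kcal/mol reaction energy in electronic energy between the separate, relaxed molecules of the two sides at B3LYP-D3(BJ)/def2-SVP in the gas phase.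

What happens to these numbers when the basis set alone changes? The level to ask is B3LYP-D3(BJ)/6-31G(d). For the saddle point, this single point yields a barrier that comes to 9.7 kcal/mol in electronic energy above the separated molecules at B3LYP-D3(BJ)/6-31G(d)//B3LYP-D3(BJ)/def2-SVP in the gas phase. From B3LYP-D3(BJ)/def2-SVP to B3LYP-D3(BJ)/6-31G(d)//B3LYP-D3(BJ)/def2-SVP the barrier, counted from the separated molecules, falls by 1.3 kcal/mol; both barriers are in electronic energy in the gas phase. For the two sides, the computed value is a -68.6 kcal/mol reaction energy in electronic energy between the separate, relaxed molecules of the two sides at B3LYP-D3(BJ)/6-31G(d)//B3LYP-D3(BJ)/def2-SVP in the gas phase.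

And when the functional and the basis set change at once? That question goes to ωB97X-D/def2-TZVP. For the two sides, the calculation now has a -70.8 kcal/mol reaction energy in electronic energy between the separate, relaxed molecules of the two sides at ωB97X-D/def2-TZVP//B3LYP-D3(BJ)/def2-SVP in the gas phase. The saddle point, on the same geometry, stands at a barrier that comes to 15.6 kcal/mol in electronic energy above the separated molecules at ωB97X-D/def2-TZVP//B3LYP-D3(BJ)/def2-SVP in the gas phase. From B3LYP-D3(BJ)/def2-SVP to ωB97X-D/def2-TZVP//B3LYP-D3(BJ)/def2-SVP the barrier, counted from the separated molecules, rises by 4.6 kcal/mol; both barriers are in electronic energy in the gas phase.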